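I start with the drawings. The first reaction: `CC1([CH:2]=[C:10]=N)CN1.[H][H]>>[H]/N=[CH:10]/[CH2:2]C1(C)CN1`. The second reaction: `[H]/[N:4]=[CH:12]\N.O=[CH:8][CH3:5]>>N[CH:12]([NH:4][CH:8]=O)[CH3:5]`. Hydrogen added across a ketenimine that carries an aziridine ring, or the carbon-carbon bond of acetaldehyde split across formamidine: which of the two stands higher in electronic energy, and which in free energy?

I take the first reaction now. I begin with the ring. A carbon, a methylene and a nitrogen close a three-membered ring, an aziridine. The ring nitrogen carries one hydrogen. The ring carbon bears a methyl group and a side chain. That chain begins at C2, which carries one hydrogen. C2 is double-bonded to C10. C10 is double-bonded again, to a terminal nitrogen with one hydrogen on it. Two double bonds meet at C10, so the chain is a ketenimine. The other partner is plain hydrogen, Ha joined to Hb.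

Now the product. C2 carries two hydrogens there, so it has become a methylene. C10 carries a hydrogen that it lacked at the start. The terminal nitrogen is still double-bonded to C10. I commit to the list. C2-Ha forms. C10-Hb forms. Ha-Hb breaks. C2-C10 drops to a single bond. The reacting atoms are C2, C10, Ha and Hb, and at the transition state they form a ring of four atoms. The aziridine and its methyl group stay as they are. Nothing leaves: every atom on the left stands in the product. New at the end is an imine with a hydrogen on its carbon, joined through a methylene to the aziridine ring.

On to the second reaction. Formamidine is one partner. C12 carries one hydrogen and an amino group, and it is double-bonded to N4. N4 carries one hydrogen. Acetaldehyde is the other partner. C8 is the carbonyl carbon, with its hydrogen and its doubly bonded oxygen. C5 is the methyl carbon, bonded to C8.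

I read the product the same way. C12 now bears the methyl group. N4 now bears the formyl group. The acetaldehyde has come apart between its two carbons, and each piece has gone to a different end of the old carbon-nitrogen double bond. C5-C8 breaks. C12-C5 forms. N4-C8 forms. C12-N4 drops to a single bond. The reacting atoms are C12, N4, C8 and C5, and at the transition state they form a ring of four atoms. The methyl group keeps its three hydrogens. The formyl group keeps its hydrogen and its oxygen. Here too nothing leaves. New at the end is a formamide group on N4, and C12 has four single bonds: to hydrogen, to the amino group, to the methyl group and to N4.

Now I lay the two drawings next to each other. In each, two bonds form and one breaks, and one double bond drops to a single bond. The bond that breaks joins two hydrogens in the first reaction and two carbons in the second. The first product keeps a carbon-nitrogen double bond. The second product keeps a carbon-oxygen double bond. A ring stands in the first reaction's drawing, and the second reaction's molecules are open chains. I look at the atoms at the ends of the changing bonds: one or more of the bonds that form or break in the first reaction end at a hydrogen atom, in the second reaction none does; both start from two molecules and end as one; the two are paired because their electronic barriers lie within 5.0 kcal/mol, their heavy atoms within three, they share no molecule and are not of one class.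

Each drawing also leaves a group untouched: the aziridine ring in the first reaction, the amino group in the second.

All barriers here stand at ωB97M-V/def2-TZVP on geometries from B3LYP-D3(BJ)/def2-SVP in the gas phase; each barrier is counted from the separated molecules. Temperature 298.15 K; zero-point and thermal terms from a frequency calculation at B3LYP-D3(BJ)/def2-SVP.

The first reaction's barrier in kcal/mol: electronic energy 63.6; with zero-point energy 65.4; enthalpy 63.6; free energy (harmonic, 1 atm) 72.7; free energy (low modes after Grimme, 1 M) 70.6.

For the second reaction, in kcal/mol: 60.7 in electronic energy, 61.7 with zero-point energy, 60.7 as an enthalpy, 73.5 as a free energy (harmonic, 1 atm), 71.7 as a free energy (low modes after Grimme, 1 M).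

Moving the standard state from 1 atm to 1 M lowers both free-energy barriers by 1.9 kcal/mol at 298.15 K (RT ln 24.46): in each reaction two molecules become one saddle point. Apart from the standard state, the last step moves the first reaction's barrier by -0.2 and the second's by +0.1 kcal/mol: the low modes' treatment after Grimme.

In electronic energy the first reaction's barrier is the higher by 2.9 kcal/mol; in free energy (low modes after Grimme, 1 M) the second reaction's is, by 1.1 kcal/mol: the order has turned round. Step by step, the first reaction's barrier less the second's changes by +0.8 with zero-point energy, by -0.8 on the way to enthalpy, by -3.7 on the way to free energy and by -0.3 kcal/mol in the last step; a plus raises the first reaction's barrier against the second's. The largest of the four parts is that of the step to free energy; in 42 of every 100 pairs of this kind (a hydrogen at the changing bonds in one reaction alone; both from two molecules to one) chosen as this one is, computed alike, in which one step leads at all, the same step leads; the parts of the step to free energy and of zero-point energy have opposite signs. From enthalpy to free energy (harmonic, 1 atm) the second reaction's barrier shifts by +12.8 and the first reaction's by +9.1 kcal/mol; 3.7 kcal/mol lies between the two steps, and the higher one is the second reaction's. The first reaction: translation +8.3, rotation +0.9, vibrations -0.1 kcal/mol: together the step of +9.1 kcal/mol from enthalpy to free energy (harmonic, 1 atm). The second reaction's step from enthalpy to free energy (harmonic, 1 atm), +12.8 kcal/mol, by its parts: +10.5 from translation, +4.9 from rotation, -2.6 kcal/mol from vibrations. The gap between the two steps comes from the motion of whole molecules (translation and rotation), 6.2 kcal/mol; 2.5 kcal/mol of it is taken back by the vibrations; the larger of the two differences comes from the motion of whole molecules in 82 of 100 pairs of this kind in which this step leads. In 67 of 100 pairs of this kind the zero-point step is the lower where a hydrogen is among the atoms whose bonds form or break; in this pair it is the other way round; here every pair of the kind is counted, whichever step leads, and only the two zero-point steps are compared.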